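The question is how high the barrier of the step `CC[N+:6](=[CH2:2])[O-:3].CC/[CH:8]=[N:5]/C>>CC[N:6]1[CH2:2][N:5](C)[C@H:8](CC)[O:3]1` comes out at each of three levels of theory applied to one set of structures.

On the left, N6 carries an ethyl group and a formal positive charge. It is double-bonded to the methylene end C2 and singly bonded to O3, which carries a formal negative charge. In the imine, C8 carries an ethyl group and a hydrogen, N5 carries a methyl group, and N5-C8 is a double bond. Two bonds must form, C2-N5 and O3-C8. C2-N6 drops to a single bond, and so does N5-C8. The drawn product is an uncharged ring of five atoms, running N6, C2, N5, C8, O3.

As drawn, from left to right, this step is a 1,3-dipolar cycloaddition of a nitrone to an imine.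

At the saddle point the reacting atoms form a ring of five atoms, and its shape is exo. The saddle point and the minima on both sides were optimised at B3LYP-D3(BJ)/def2-SVP. Every other level here is a single point on those structures. Two questions are open. How high is the barrier at the geometry's own level, and what is the reaction energy there? What does each further level give for these two quantities, and how far does its barrier lie from the first one?

For the energies, unless the sentence names something else, read every energy as electronic energy at B3LYP-D3(BJ)/def2-SVP in the gas phase and every barrier as measured from the separated molecules. The calculation assigns the step a barrier of 6.7 kcal/mol in electronic energy above the separated molecules at B3LYP-D3(BJ)/def2-SVP in the gas phase. Between the two sides, the same structures give a -22.1 kcal/mol reaction energy in electronic energy between the separate, relaxed molecules of the two sides at B3LYP-D3(BJ)/def2-SVP in the gas phase.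

Next comes B3LYP/6-31G(d). The saddle point now has a barrier of 13.7 kcal/mol in electronic energy above the separated molecules at B3LYP/6-31G(d)//B3LYP-D3(BJ)/def2-SVP in the gas phase. The two sides are separated by a -16.3 kcal/mol reaction energy in electronic energy between the separate, relaxed molecules of the two sides at B3LYP/6-31G(d)//B3LYP-D3(BJ)/def2-SVP in the gas phase. With B3LYP-D3(BJ)/def2-SVP as the reference, B3LYP/6-31G(d)//B3LYP-D3(BJ)/def2-SVP gives a barrier, counted from the separated molecules, that is 7.0 kcal/mol higher, in electronic energy in the gas phase.

The remaining level is ωB97M-V/def2-TZVP. Here the step shows a barrier of 10.3 kcal/mol in electronic energy above the separated molecules at ωB97M-V/def2-TZVP//B3LYP-D3(BJ)/def2-SVP in the gas phase. The two sides stand at a -25.4 kcal/mol reaction energy in electronic energy between the separate, relaxed molecules of the two sides at ωB97M-V/def2-TZVP//B3LYP-D3(BJ)/def2-SVP in the gas phase. With B3LYP-D3(BJ)/def2-SVP as the reference, ωB97M-V/def2-TZVP//B3LYP-D3(BJ)/def2-SVP gives a barrier, counted from the separated molecules, that is 3.6 kcal/mol higher, in electronic energy in the gas phase.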